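A: On the left of `C[C@@H:6]1[O:5][C:1](=O)[CH2:4][CH:7]=[C:8]1C1CC1>>C/[CH:6]=[C:8](/C1CC1)[CH:7]=[CH2:4].O=[C:1]=[O:5]`, C6 carries a methyl group and is bonded to the ring oxygen O5, and C8 beside it carries a cyclopropyl group. C1 is the carbonyl carbon, C4 is a methylene between C1 and C7, and C7 is double-bonded to C8.

B: Which bonds must change?

A: C4-C1 and C6-O5 break, and carbon dioxide leaves. O5-C1 rises to a double bond, C4-C7 and C8-C6 each rise to a double bond, and C7-C8 drops to a single bond.

A: As drawn, from left to right, this step is a retro-hetero-Diels-Alder loss of carbon dioxide from a 3,6-dihydro-2-pyranone to a diene.

B: What would one expect from these structures alone?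

A: The forecaster reasoned that the electrons should move around the ring in one cyclic shift. It thought the cyclopropyl and methyl groups would stabilise the developing diene. It reasoned that breaking the two bonds should still be costly. The forecaster argued that the second strong carbon-oxygen pi bond of carbon dioxide and the conjugation of the diene should outweigh the two lost bonds. It expected a step that releases energy.

B: Then what convention do we use for the climb?

A: Barriers are counted from the reactant at its lowest located minimum; unless something else is named they are given in electronic energy, in the gas phase, at ωB97M-V/def2-TZVP//B3LYP-D3(BJ)/def2-SVP.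

B: And how high is it?

A: The calculation gives a barrier of 51.5 kcal/mol in electronic energy above the reactant at its lowest located minimum at ωB97M-V/def2-TZVP//B3LYP-D3(BJ)/def2-SVP in the gas phase. The blind forecast of 37.0 kcal/mol for the barrier in electronic energy above the reactant at its lowest located minimum at ωB97M-V/def2-TZVP//B3LYP-D3(BJ)/def2-SVP in the gas phase came out 14.5 kcal/mol too low.

B: That is the bare electronic energy. What comes beside it?

A: The first rung is a barrier of 48.8 kcal/mol in electronic energy with zero-point energy above the reactant at its lowest located minimum at ωB97M-V/def2-TZVP//B3LYP-D3(BJ)/def2-SVP in the gas phase. Next comes a barrier of 49.1 kcal/mol in enthalpy above the reactant at its lowest located minimum at ωB97M-V/def2-TZVP//B3LYP-D3(BJ)/def2-SVP in the gas phase. The free energy of activation is the difference in free energy between the saddle point and the reactant. The last rung is a barrier of 48.6 kcal/mol in free energy (low modes after Grimme, 1 M) above the reactant at its lowest located minimum at ωB97M-V/def2-TZVP//B3LYP-D3(BJ)/def2-SVP in the gas phase.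

B: What if the geometries stay and the method changes?

A: On the geometries optimised at B3LYP-D3(BJ)/def2-SVP, the saddle point's and those of the minima on both sides, the barrier in electronic energy above the reactant at its lowest located minimum in the gas phase comes to 45.0 kcal/mol at B3LYP-D3(BJ)/def2-SVP, 44.2 kcal/mol at B3LYP-D3(BJ)/6-31G(d), 51.6 kcal/mol at M06-2X/6-311+G(d,p), 53.2 kcal/mol at ωB97X-D/def2-SVP and 51.5 kcal/mol at ωB97M-V/def2-TZVP.

B: And against the level of the geometry?

A: Taking two of them in turn, set against B3LYP-D3(BJ)/def2-SVP, M06-2X/6-311+G(d,p)//B3LYP-D3(BJ)/def2-SVP raises the barrier, counted from the reactant at its lowest located minimum, by 6.6 kcal/mol, both in electronic energy in the gas phase. Likewise, set against B3LYP-D3(BJ)/def2-SVP, ωB97X-D/def2-SVP//B3LYP-D3(BJ)/def2-SVP raises the barrier, counted from the reactant at its lowest located minimum, by 8.2 kcal/mol, both in electronic energy in the gas phase.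

B: Does a surrounding continuum matter?

A: Two shifts answer that. To begin, going from the gas phase to a conductor-like polarizable continuum model of toluene at B3LYP-D3(BJ)/def2-SVP, in electronic energy, lowers the barrier, counted from the reactant at its lowest located minimum, by 1.3 kcal/mol. Then, going from the gas phase to a conductor-like polarizable continuum model of acetonitrile at B3LYP-D3(BJ)/def2-SVP, in electronic energy, lowers the barrier, counted from the reactant at its lowest located minimum, by 2.6 kcal/mol.

B: Where does the step lead?

A: One figure is a 3.9 kcal/mol reaction energy in electronic energy between the minima at the two ends of the path at ωB97M-V/def2-TZVP//B3LYP-D3(BJ)/def2-SVP in the gas phase. A second is a 5.4 kcal/mol reaction energy in electronic energy between the separate, relaxed molecules of the two sides at ωB97M-V/def2-TZVP//B3LYP-D3(BJ)/def2-SVP in the gas phase. As for the overall balance, the blind forecast of -10.0 kcal/mol for the reaction energy in electronic energy between the separate, relaxed molecules of the two sides at ωB97M-V/def2-TZVP//B3LYP-D3(BJ)/def2-SVP in the gas phase came out 15.4 kcal/mol too low.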